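In `C1CO[B:7]([CH2:6]/[CH:9]=[CH:8]/C2CC2)O1>>C1CO[B:7]([C@H:8](C2CC2)[CH:9]=[CH2:6])O1`, B7-C8 forms. B7-C6 breaks in the same step. As drawn, from left to right, this step is a 1,3-borotropic shift of an allylboron compound. In the reactant, B7 is the boron atom of a cyclic boronic ester, and it has three neighbours: two ring oxygen atoms and the methylene carbon C6. The ring is built from one boron, two oxygen and two carbon atoms, so it is five-membered, and its two carbon atoms are methylene groups. C6 is joined by a single bond to C9, a carbon bearing one hydrogen, and C9 is joined by a double bond to C8. C8 carries one hydrogen and a cyclopropyl group. The double bond is drawn trans, with C6 and the cyclopropyl group on opposite sides of it. The chain C6, C9, C8 therefore has different ends: boron and two hydrogens at C6, the cyclopropyl group and one hydrogen at C8.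

In the step, B7 leaves C6 and attaches to C8, the other end of that three-carbon chain. B7-C8 is the new bond, and B7-C6 is lost. C6-C9 rises to a double bond, and C9-C8 drops to a single bond. The product is an isomer of the reactant. In it, C6 is the methylene end of a vinyl group, and C9 is the other carbon of that group, still bearing one hydrogen. C8 has four different neighbours: B7, C9, the cyclopropyl group and one hydrogen. C8 is thus a stereocentre, and the product is drawn as one configuration. B7 keeps its two oxygen neighbours and again has one carbon neighbour, so the product is again an allylboron compound. Each carbon of the chain keeps its hydrogens: two on C6, one on C9 and one on C8, on both sides of the reaction. The cyclopropyl group stays on C8 throughout, and the ring around B7 is drawn the same in reactant and product. How far a bond has come means the share that it has made of its change in Wiberg bond order between the path's two ends; energies are electronic, at B3LYP-D3(BJ)/def2-SVP, in the gas phase, counted from the minimum at the reactant end of the path. 43.2 kcal/mol is the barrier, +4.1 kcal/mol the reaction energy. At the saddle point B7-C8 measures 1.81 Å (bond order 0.52) and B7-C6 measures 1.89 Å (bond order 0.47). The 135 steps of its class, computed alike, have a median of 54% for how far the two forming and breaking bonds have come at the saddle point, and eight of ten lie between 49% and 59%; here it is 54% on the mean: this step lies inside that span. Up to a reaction energy of +4.5 kcal/mol, their median, these steps make up the less uphill half, with saddle points at a median of 52%; the other half at 54%: 2 points apart, the less uphill half the less far along, but step by step the tie is weak (a correlation of +0.49 between reaction energy and progress; under +0.50): in this class the two halves do not part clearly; this step is of the less uphill half. Its class beside two others computed alike, in the order of their median reaction energies; each gives that median and the median of how far the bonds have come at the saddle points: an epoxidation of an alkene by a peracid (the Prilezhaev reaction), 177 steps: -53.6 kcal/mol, 27%; a [3,3]-sigmatropic rearrangement of an allylic imidate to an amide (the Overman type), 97 steps: -19.2 kcal/mol, 45%; this step's class, 135 steps: +4.5 kcal/mol, 54%. On a next step of this step's class allow for 5 points to either side of the class's median: eight of ten or more of its steps lie within that.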